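Notes for myself on one step, structures first and numbers afterwards: `CC(C)(C)[CH:9]=[C:6]=O.O=[C:2]=[CH:4]F>>CC(C)(C)[C@@H:9]1[C:6](=O)[C@@H:4](F)[C:2]1=O`.

On seeing these structures the forecaster thought of two polarized cumulenes that would each offer an electrophilic central carbon and a nucleophilic terminal carbon. The step drawn here, read from left to right, is a [2+2] cycloaddition of two ketenes to a cyclobutane-1,3-dione. Partner A is `CC(C)(C)[CH:9]=[C:6]=O`, which bears C6 and C9, and partner B is `O=[C:2]=[CH:4]F`, which bears C2 and C4. Reading the drawing: C6 and C2 each carry an oxygen, C9 carries the tert-butyl group, and C4 carries the fluorine. In the product C9-C2 and C6-C4 are new bonds, and C9-C6 and C4-C2 each drop to a single bond, so a four-membered ring closes through C9, C6, C4 and C2.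

Now the reasoning from the structures alone, which I want to keep apart from anything computed. The forecaster pictured each partner playing both roles at once but unequally. It reasoned that the substituents would decide which bond leads. The forecaster argued that the tert-butyl group would release electrons and make C9 the better nucleophilic terminus. It thought that the same donation would leave C6 less electrophilic. The forecaster reasoned that fluorine on C4 would make C2 a strong electrophile and C4 a poorer donor by inductive withdrawal. The best match was therefore thought to be C9 attacking C2. The forecaster expected C9-C2 to be far advanced at the transition state and C6-C4 to be still long and only beginning to form.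

For the barrier, the forecaster reasoned that this polar matching should lower the climb relative to a symmetric pairing. It thought that the tert-butyl group beside the forming C9-C2 bond would add some cost. The forecaster judged that the step should be thermally accessible yet slow at room temperature. It reasoned that one bond nearly made and one barely started would average to intermediate progress. The forecaster concluded that the transition state would be central.

Now the calculation, beginning with the isolated partners. Partner A has the HOMO of partner A at -6.2 eV at B3LYP-D3(BJ)/def2-SVP and the LUMO of partner A at -1.0 eV at B3LYP-D3(BJ)/def2-SVP. Partner B has the HOMO of partner B at -6.6 eV at B3LYP-D3(BJ)/def2-SVP and the LUMO of partner B at -2.3 eV at B3LYP-D3(BJ)/def2-SVP. Across the pair, the gap from the HOMO of partner A to the LUMO of partner B at B3LYP-D3(BJ)/def2-SVP, 4.0 eV, is smaller than the gap from the HOMO of partner B to the LUMO of partner A at B3LYP-D3(BJ)/def2-SVP, 5.6 eV.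

Next the geometry of the saddle point, one new bond at a time. The optimised structure has a C9-C2 distance of 1.85 Å at the transition state. The forecast of 1.85 Å for C9-C2 came out exactly right, which counts as a hit. The other new bond stands at a C6-C4 distance of 2.77 Å. The forecast of 2.55 Å for C6-C4 came out 0.22 Å too short. For scale, the product end of the path has a C9-C2 distance of 1.54 Å at the product end of the path and a C6-C4 distance of 1.55 Å.

How far has each bond come? For this part, the bond orders are of Wiberg's kind, in the IAO basis and the charges are IAO charges, at B3LYP-D3(BJ)/def2-SVP. The two new bonds stand at a C9-C2 bond order of 0.52 at the transition state and a C6-C4 bond order of 0.05. The two carbon-carbon bonds inherited from the partners stand at a C9-C6 bond order of 1.36 and a C4-C2 bond order of 1.54. Along the path the bonds change in one stage, and along the path C9-C2 changes before C6-C4. C9-C2 has made 55% of its change in bond order at the transition state, and C6-C4 has made 6% of its change in bond order. The two forming bonds have made 30% of their change in bond order on average. Alongside that stands a synchronicity of 0.19 at the transition state. The blind forecast that the transition state would be central does not hold: the saddle point is early.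

How much charge crosses between the partners? In the calculation, partner A has given up 0.38 e of charge at the transition state, and partner B has taken up 0.38 e of charge at the transition state. Atom by atom, the partner A end of the new bond has -0.35 e on C9 at the reactant end of the path against -0.27 e on C9 at the transition state. The partner B end has 0.38 e on C2 at the reactant end of the path against 0.27 e on C2 at the transition state.

Energies come at the end of these notes. For all of them, what follows is electronic energy at B3LYP-D3(BJ)/def2-TZVP on geometries from B3LYP-D3(BJ)/def2-SVP in the gas phase wherever nothing else is named, with each barrier counted from the complex of the two partners. Between the two ends of the path lies a reaction energy of -27.4 kcal/mol in electronic energy between the minima at the two ends of the path at B3LYP-D3(BJ)/def2-TZVP//B3LYP-D3(BJ)/def2-SVP in the gas phase. How high is the climb to the saddle point? With the saddle point and the minima on both sides kept as optimised at B3LYP-D3(BJ)/def2-SVP, the barrier in electronic energy above the complex of the two partners in the gas phase comes to 8.6 kcal/mol at B3LYP-D3(BJ)/def2-SVP, 9.7 kcal/mol at M06-2X/6-31G(d), 5.9 kcal/mol at PBE0-D3(BJ)/def2-SVP, 5.7 kcal/mol at PBE0-D3(BJ)/def2-TZVP and 9.0 kcal/mol at B3LYP-D3(BJ)/def2-TZVP. The blind forecast of 24.0 kcal/mol for the barrier in electronic energy above the complex of the two partners at B3LYP-D3(BJ)/def2-TZVP//B3LYP-D3(BJ)/def2-SVP in the gas phase came out 15.0 kcal/mol too high. On the same geometries the more reliable ωB97M-V/def2-TZVP puts this step's reaction energy about 6 kcal/mol lower than B3LYP-D3(BJ)/def2-TZVP does, which would make it about -33 kcal/mol. ωB97M-V/def2-TZVP also gives this step a barrier of 10.7 kcal/mol, though there it is not clearly the better level.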